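I have this step, `Fc1ccc([C:6]2=[CH:2][C@@H:5]([B:7]3OCCO3)[CH:9]=[CH:1]2)cc1>>Fc1ccc([C:6]2=[CH:1][C@H:9]([B:7]3OCCO3)[CH:5]=[CH:2]2)cc1`: what happens in it, and what barrier belongs to it?

Start with the bonds at boron: B7-C9 has to form and B7-C5 has to break. As drawn, from left to right, this step is a [1,5]-sigmatropic shift of a boryl group around a cyclopentadiene ring. The two sides of this step are mirror images of one molecule, which a drawing without stereo marks does not show: the step is degenerate.

Look at the reactant. Its central ring has five carbon atoms, in the order C6, C2, C5, C9, C1, and C1 closes back onto C6. Two of the ring bonds are drawn double, C6-C2 and C9-C1. C5 is the one saturated ring atom, and it bears a hydrogen and the boryl group, attached through B7. That boryl group is a five-membered ring of its own: B7 is bonded to two oxygen atoms, and a two-carbon bridge links those oxygens. C6 bears a para-fluorophenyl group, a phenyl ring with fluorine opposite the point of attachment. C2, C9 and C1 each bear one hydrogen. The atom that receives boron, C9, is a direct ring neighbour of C5, the atom that gives it up.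

In the product, C9 is the saturated ring atom and bears a hydrogen and the boryl group, while C5 now bears only its hydrogen. C5-C2 rises to a double bond and C1-C6 rises to a double bond. C9-C1 drops to a single bond and C6-C2 drops to a single bond.

Barriers from the reactant at its lowest located minimum, in electronic energy, in the gas phase, on geometries optimised at B3LYP-D3(BJ)/def2-SVP. This step's barrier is 13.5 kcal/mol at B3LYP-D3(BJ)/def2-SVP and 13.6 kcal/mol at ωB97M-V/def2-TZVP: it moves by +0.1 kcal/mol. Computed alike, 92 steps of its class show a median move of -0.7 kcal/mol; between -2.2 kcal/mol and +0.2 kcal/mol fall eight of ten moves: this step lies inside that span. The class moves by -0.7 kcal/mol in the median, by less than its allowance; on a single step the median may help or not; on a next step computed alike the B3LYP-D3(BJ)/def2-SVP barrier and the class's median together estimate the barrier that ωB97M-V/def2-TZVP would give, allowance 1.5 kcal/mol: in eight of ten cases or more a counted step stayed within the allowance. Left as it stands, this step's 13.5 kcal/mol at B3LYP-D3(BJ)/def2-SVP lies 0.1 kcal/mol from its barrier at ωB97M-V/def2-TZVP; counting the median in, the sum is 12.8 kcal/mol, the distance 0.8 kcal/mol: within the allowance; here the barrier at B3LYP-D3(BJ)/def2-SVP taken as it is lies nearer than the sum. This step is not among the 92 steps counted.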